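Which bonds have to be made and broken in `CC[N+:2](=[CH2:7])[O-:9].CCOC[C:1]#[CH:5]>>CCOC[C:1]1=[CH:5][O:9][N:2](CC)[CH2:7]1`, named by their atom labels?

The step drawn here, read from left to right, is a 1,3-dipolar cycloaddition of a nitrone to an alkyne.

Two bonds form, C7-C1 and O9-C5. No bond breaks outright: C7-N2 drops to a single bond, and C1-C5, triple on the left, is a double bond on the right. The nitrone `[CH2:7]=[N+:2]([O-:9])CC` brings the three-atom unit C7, N2 and O9. N2 carries an ethyl group and a formal positive charge; O9 is bonded to N2 alone and carries a formal negative charge; C7 is a methylene end, doubly bonded to N2. The alkyne `[CH:5]#[C:1]COCC` is a terminal one: C5 carries one hydrogen, and C1 carries an ethoxymethyl group, a methylene linked through an ether oxygen to an ethyl group. The product `CCOC[C:1]1=[CH:5][O:9][N:2](CC)[CH2:7]1` is a neutral molecule, in which N2 and O9 bear no formal charge and are bonded to each other in a five-membered ring of C1, C5, O9, N2 and C7.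

Only the level of the energy changes: the geometries are those of B3LYP-D3(BJ)/def2-SVP; a reaction energy is the difference between the separate, relaxed molecules of the two sides; all energies are electronic energies in the gas phase. At M06-2X/def2-TZVP this step's reaction energy is -49.1 kcal/mol; at ωB97M-V/def2-TZVP it is -51.4 kcal/mol: the reaction energy shifts by -2.3 kcal/mol. In this class, with 416 steps counted, the median shift is -2.8 kcal/mol and eight of ten fall between -3.7 kcal/mol and -1.9 kcal/mol; this step, one of those counted, lies inside that span. For a further step in this class, the class's rule gives its reaction energy at ωB97M-V/def2-TZVP as the one at M06-2X/def2-TZVP less 2.8 kcal/mol, allowing 0.9 kcal/mol, as far as that span reaches from the median; the margin tells how well the one level can stand in for the other in this class, not how accurate either is. On this step: -49.1 kcal/mol less 2.8 kcal/mol gives -51.9 kcal/mol; the value computed at ωB97M-V/def2-TZVP is -51.4 kcal/mol; 0.5 kcal/mol apart, inside the margin.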